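`FC(F)(F)/[CH:3]=[CH:8]/CCC/[CH:7]=[CH:4]/[C:9](F)=[CH2:2]`

Let us start with what sits on the reacting carbons. C3 carries the trifluoromethyl group, C9 carries a fluorine, and C2 is a methylene end. C2, C9, C4 and C7 make a chain of four carbons with two double bonds, C3 and C8 share a third double bond, and a three-carbon tether links C7 to C8. On the board we have `FC(F)(F)/[CH:3]=[CH:8]/CCC/[CH:7]=[CH:4]/[C:9](F)=[CH2:2]>>FC(F)(F)[C@@H:3]1[CH2:2][C:9](F)=[CH:4][C@@H:7]2CCC[C@H:8]21`. The drawn product has a six-membered ring fused to a five-membered ring.

As drawn, from left to right, this step is an intramolecular Diels-Alder reaction.

C2-C3 and C7-C8 are the two new bonds. C9-C4 rises to a double bond, while C2-C9, C4-C7 and C3-C8 each drop to a single bond.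

The forecaster reasoned, probably mistakenly, that the trifluoromethyl group would make C3 the electron-poor end of its double bond; that end is normally the far carbon, here C8. It expected the fluorine on C9 to push electron density into C2. The forecaster concluded that C2-C3 would pair these two ends and run ahead of C7-C8. The forecaster judged that a single transition state would carry the path in one stage, and it expected that transition state to be central. For the height, the forecaster thought the trifluoromethyl group should help the climb. It argued that the tether and the lost conjugation should cost energy, and it inferred a figure for the barrier from that balance.

Now to the path. For the numbers that come, the setting, unless another is named: electronic energy, B3LYP-D3(BJ)/def2-SVP, the gas phase, with a barrier measured from the minimum at the reactant end of the path. Throughout, bond orders are Wiberg bond orders in the IAO basis.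

Take the atoms C2, C3, C7 and C8 on the climb. 27% into the stretch of the path in which the bonds change, the electronic energy at B3LYP-D3(BJ)/def2-SVP in the gas phase stands at 17.4 kcal/mol above the minimum at the reactant end of the path; C2-C3 is 2.53 Å long (bond order 0.14), C7-C8 is 2.40 Å long (0.15).

Where does the transition state lie? The transition state lies at 47% of the stretch of the path in which the bonds change. The blind forecast that the transition state would be central does not hold: at the transition state the two forming bonds stand, on average, at 36% of their change in bond order; under 40% counts as early and over 60% as late, so it is early; the per cent of the stretch measures something else, the place on the way.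

How high is the climb to that saddle point? The calculation gives a barrier of 25.4 kcal/mol in electronic energy above the minimum at the reactant end of the path at ωB97M-V/def2-TZVP//B3LYP-D3(BJ)/def2-SVP in the gas phase. Beside it stands a barrier of 21.1 kcal/mol in electronic energy above the minimum at the reactant end of the path at B3LYP-D3(BJ)/def2-SVP in the gas phase. On the height of the climb, the blind forecast of 23.0 kcal/mol for the barrier in electronic energy above the minimum at the reactant end of the path at B3LYP-D3(BJ)/def2-SVP in the gas phase turned out 1.9 kcal/mol too high, which counts as a hit.

Do C2-C3 and C7-C8 change together or one after the other? C7-C8 and C2-C3 are about equally far along at the transition state. C2-C3 has made half of its change by 56% of the stretch of the path in which the bonds change, and C7-C8 has made half of its change by 55% of that stretch. For the sequence of the two bonds, the blind forecast that C2-C3 would change before C7-C8 along the path stays open: the calculation does not settle it. The forecast that the path would run in one stage holds: the path has a single stage.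

Back to the same two bonds, C2-C3 and C7-C8, on the far side of the barrier. 96% into the stretch of the path in which the bonds change, the electronic energy at B3LYP-D3(BJ)/def2-SVP in the gas phase stands at 15.8 kcal/mol below the minimum at the reactant end of the path; C2-C3 is 1.73 Å long (bond order 0.91), C7-C8 is 1.64 Å long (0.92).

The point at 96% of that stretch is not the path's end: its energy stands 21.0 kcal/mol above the minimum at the product end of the path. The step has a reaction energy that comes to -36.8 kcal/mol in electronic energy between the minima at the two ends of the path at B3LYP-D3(BJ)/def2-SVP in the gas phase.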